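Which bonds have to be made and broken in `CC(=O)O/[CH:9]=[CH:8]/[CH2:2][SiH:6](C)C>>CC(=O)O[C@H:9]([CH:8]=[CH2:2])[SiH:6](C)C`? The Si6-C9 bond forms and the Si6-C2 bond breaks.

The step drawn here, read from left to right, is a 1,3-silyl shift of an allylsilane.

What is the reactant? It is an enol acetate and an allylsilane in one molecule. Its backbone is a chain of three carbons, C9, C8 and C2. C9 and C8 share a double bond, drawn trans, with the acetate oxygen on C9 and C2 on C8 at opposite ends of that double bond. Neither the reactant nor the product contains a ring.

What sits at each reacting atom? C9 bears the acetate oxygen and one hydrogen. C8 bears one hydrogen. C2 is a methylene carbon, and it bears Si6 as its remaining substituent. Si6 bears one hydrogen and two methyl groups, and all three stay on silicon in the product. The acetate group stays whole on C9, with its carbonyl group and its methyl group untouched.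

What becomes of the carbon chain? The three carbons stay joined in the same order, and no carbon-carbon bond forms or breaks. C8-C9 drops to a single bond. C2-C8 rises to a double bond.

What is new in the product? C8 and C2 now form a terminal vinyl group. C9 now bears four different groups: the acetate oxygen, a hydrogen, the dimethylsilyl group and the vinyl group. It is a stereocentre, drawn with one configuration.

Barriers from the reactant at its lowest located minimum, in electronic energy, in the gas phase, on geometries optimised at B3LYP-D3(BJ)/def2-SVP. This step's barrier reads 54.6 kcal/mol at B3LYP-D3(BJ)/def2-SVP and 54.4 kcal/mol at B3LYP-D3(BJ)/def2-TZVP, a move by -0.2 kcal/mol. The 138 steps of its class computed alike show -1.3 kcal/mol in the median for that change, eight of ten between -1.6 kcal/mol and -0.9 kcal/mol: this step lies over the upper end of that span. For a next step of this class computed alike: add the class's median to the barrier at B3LYP-D3(BJ)/def2-SVP and allow for 0.4 kcal/mol: in eight of ten or more of these steps the sum lay that near the barrier at B3LYP-D3(BJ)/def2-TZVP. This step's own sum, 53.3 kcal/mol, misses its barrier at B3LYP-D3(BJ)/def2-TZVP by 1.1 kcal/mol: more than the allowance; without the median added the miss is 0.2 kcal/mol; this step is one of the 138 steps counted.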